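On the left of `COc1ccc(-[n:5]2[n:2][c:1](C)[o:4][c:7]2=O)cc1>>COc1ccc([N-:5][N+:2]#[C:1]C)cc1.O=[C:7]=[O:4]`, N5 carries a benzene ring with a methoxy group para to it, C1 carries a methyl group, and C7 carries a carbonyl oxygen outside the ring. As drawn, from left to right, this step is a loss of carbon dioxide from a 1,3,4-oxadiazol-2(3H)-one to a nitrile imine. The starting material, `COc1ccc(-[n:5]2[n:2][c:1](C)[o:4][c:7]2=O)cc1`, is built on a five-membered ring of C1, N2, N5, C7 and O4. The two nitrogens, N2 and N5, are bonded to each other, and O4 is the one atom between the two ring carbons, C1 and C7. Two bonds break as drawn, C1-O4 and N5-C7, and no new bond forms between separate atoms. These two breaks cut C7 and O4 out of the ring as one piece, which, with the carbonyl oxygen on C7, is carbon dioxide, `O=[C:7]=[O:4]`. In that molecule C7-O4 rises to a double bond. The other product, `COc1ccc([N-:5][N+:2]#[C:1]C)cc1`, is an open chain of C1, N2 and N5. C1-N2, drawn as a double bond in the ring, is drawn as a triple bond in this chain. N2 bears a formal positive charge and N5 a formal negative charge, and the chain as a whole is neutral. The geometries are those optimised in the gas phase, and a solvent model enters by single-point energies on them; barriers are heights above the reactant at its lowest located minimum; all barriers rest on electronic energies from B3LYP-D3(BJ)/def2-SVP. This step's barrier is 54.6 kcal/mol in the gas phase and 52.3 kcal/mol in a conductor-like polarizable continuum model of toluene: a change of -2.3 kcal/mol. With 111 steps of this class counted, the median of the shifts is -2.1 kcal/mol, and -2.8 kcal/mol to -1.4 kcal/mol is the span of eight in ten; this step is one of the counted; it lies within that span. If a further step of this class is in question, the estimate of the barrier in the conductor-like model of toluene is the value in the gas phase less 2.1 kcal/mol; that estimate has a margin of 0.7 kcal/mol, the span's greatest distance from the median; the margin is on the shift alone, not on how true the continuum model is. On the present step 54.6 kcal/mol less 2.1 kcal/mol comes out at 52.5 kcal/mol, while the conductor-like model of toluene gives 52.3 kcal/mol, a distance of 0.2 kcal/mol, inside the margin; the barrier in the gas phase, left as it is, lies 2.3 kcal/mol from the value computed in the conductor-like model of toluene.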